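`C/[C:9](=[N:7]/[CH:2](C)C)[C:1](C)(C)O`

C1-H2 has to be made, and C1-C9 and C2-H2 have to be broken, in `C/[C:9](=[N:7]/[CH:2](C)C)[C:1](C)(C)O>>C[CH:1](C)O.C[C-:9]=[N+:7]=[C:2](C)C`. By its class are meant the steps of two public data sets, computed anew, that share its pattern of bonds formed, broken and changed in order between the same elements. The reactant `C/[C:9](=[N:7]/[CH:2](C)C)[C:1](C)(C)O` is a neutral open-chain imine, with its carbon-nitrogen double bond running from C9 to N7. C9 bears a methyl group and is joined by a single bond to C1, the tertiary alcohol carbon, which carries two methyl groups and a hydroxyl group. N7 bears C2, the methine carbon of an isopropyl group, so two methyl groups and the hydrogen H2 sit on C2. C1 and C2 have no bond to each other in the reactant: they are the two ends of a four-atom chain that runs C1, C9, N7, C2, and H2 stands at one end of that chain. The step takes H2 from C2 to C1, the far end of the chain. C2-H2 breaks and C1-H2 forms. C1-C9 breaks, and this cuts the one molecule into two. C2-N7 rises to a double bond. The hydroxyl group on C1 and all the methyl groups keep their places. The new molecules are the secondary alcohol `C[CH:1](C)O`, in which C1 now bears the former H2, and `C[C-:9]=[N+:7]=[C:2](C)C`, an open chain with double bonds on both sides of N7. In that chain N7 bears a formal positive charge, C9 a formal negative charge and a methyl group, and C2 two methyl groups. Gas phase, electronic energies, barriers from the minimum at the reactant end of the path; the geometries come from B3LYP-D3(BJ)/def2-SVP. This step's barrier reads 81.3 kcal/mol at B3LYP/def2-SVP and 82.2 kcal/mol at B3LYP-D3(BJ)/def2-SVP, a move by +0.9 kcal/mol. Among the 79 steps of its class computed alike the median move is -0.2 kcal/mol; between -0.6 kcal/mol and +0.7 kcal/mol lie eight of ten: this step lies over the upper end of that span. A small median move, -0.2 kcal/mol: what counts on a next step of this class computed alike is the allowance, 0.9 kcal/mol around the barrier at B3LYP/def2-SVP with the median added: it held in eight of ten or more of these steps. On this step itself 81.3 kcal/mol with the median added gives 81.1 kcal/mol, 1.1 kcal/mol from the 82.2 kcal/mol at B3LYP-D3(BJ)/def2-SVP: outside that allowance; taken as it is, the barrier at B3LYP/def2-SVP misses that at B3LYP-D3(BJ)/def2-SVP by 0.9 kcal/mol; this step is itself among the 79 steps counted. With the geometries unchanged, a better level, ωB97M-V/def2-TZVP, gives this step a barrier of 90.5 kcal/mol.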